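`CC(=O)[N-:6][N+:7](C)=[CH2:8].N#CC[C:2]#[CH:1]`

How high is the barrier of this step, and what does that number depend on? N6 carries an acetyl group and a formal negative charge. N7 carries a methyl group and a formal positive charge, and it is double-bonded to the methylene carbon C8. In the other partner, C1 is the terminal alkyne carbon with its hydrogen, and C2 carries the cyanomethyl group. The reaction as drawn is `CC(=O)[N-:6][N+:7](C)=[CH2:8].N#CC[C:2]#[CH:1]>>CC(=O)[N:6]1[N:7](C)[CH2:8][CH:1]=[C:2]1CC#N`.

As drawn, from left to right, this step is a 1,3-dipolar cycloaddition of an azomethine imine to an alkyne.

The new bonds are C8-C1 and N6-C2, and C8-N7 drops to a single bond. The product as drawn has a five-membered ring with a double bond in it.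

One would expect the acetyl group to stabilise the dipole and reduce its nucleophilicity, which should raise the barrier. The forecaster reasoned that the linear triple bond must distort on the way to the transition state, which should add to the barrier. The forecaster judged that the cyano group would help only weakly through induction. The forecaster expected a strongly exothermic step because two pi bonds would be exchanged for two new sigma bonds. It reasoned that the charge separation of the dipole would be relieved and that a strong carbon-carbon double bond would remain in the ring.

Now the energies: unless something else is named, barriers are counted from the separated molecules and given in electronic energy, in the gas phase, at ωB97M-V/def2-TZVP//B3LYP-D3(BJ)/def2-SVP. The calculation arrives at a 13.7 kcal/mol barrier at ωB97M-V/def2-TZVP//B3LYP-D3(BJ)/def2-SVP in the gas phase, in electronic energy, above the separated molecules. The blind forecast of 18.0 kcal/mol for the barrier in electronic energy above the separated molecules at ωB97M-V/def2-TZVP//B3LYP-D3(BJ)/def2-SVP in the gas phase turned out 4.3 kcal/mol too high.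

This number is the start of a series over kinds of energy for one and the same saddle point. Next in the series comes a 14.6 kcal/mol barrier at ωB97M-V/def2-TZVP//B3LYP-D3(BJ)/def2-SVP in the gas phase, in electronic energy with zero-point energy, above the separated molecules. The following entry is a 14.2 kcal/mol barrier at ωB97M-V/def2-TZVP//B3LYP-D3(BJ)/def2-SVP in the gas phase, in enthalpy, above the separated molecules. The series continues with a 27.8 kcal/mol barrier at ωB97M-V/def2-TZVP//B3LYP-D3(BJ)/def2-SVP in the gas phase, in free energy (harmonic, 1 atm), above the separated molecules. Treating the low modes separately yields a 28.1 kcal/mol barrier at ωB97M-V/def2-TZVP//B3LYP-D3(BJ)/def2-SVP in the gas phase, in free energy (low modes after Grimme, 1 atm), above the separated molecules.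

The standard state is the reference pressure or concentration at which each species is taken when its free energy is quoted. Referred to molar concentration, the saddle point shows a 25.9 kcal/mol barrier at ωB97M-V/def2-TZVP//B3LYP-D3(BJ)/def2-SVP in the gas phase, in free energy (harmonic, 1 M), above the separated molecules. The matching entry with the low modes treated separately is a 26.2 kcal/mol barrier at ωB97M-V/def2-TZVP//B3LYP-D3(BJ)/def2-SVP in the gas phase, in free energy (low modes after Grimme, 1 M), above the separated molecules.

The second question is the zero of the count. The two partners also form a complex at the reactant end of the path, and from that minimum the calculation counts a 10.7 kcal/mol barrier at ωB97M-V/def2-TZVP//B3LYP-D3(BJ)/def2-SVP in the gas phase, in electronic energy, above the complex of the two partners. The same zero carries a 13.0 kcal/mol barrier at ωB97M-V/def2-TZVP//B3LYP-D3(BJ)/def2-SVP in the gas phase, in free energy (harmonic, 1 atm), above the complex of the two partners.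

As for where the step ends, the blind forecast of -46.0 kcal/mol for the reaction energy in electronic energy between the separate, relaxed molecules of the two sides at ωB97M-V/def2-TZVP//B3LYP-D3(BJ)/def2-SVP in the gas phase turned out 21.6 kcal/mol too high. The path shows a -69.7 kcal/mol reaction energy at ωB97M-V/def2-TZVP//B3LYP-D3(BJ)/def2-SVP in the gas phase, in electronic energy, between the minima at the two ends of the path. The step also has a -67.6 kcal/mol reaction energy at ωB97M-V/def2-TZVP//B3LYP-D3(BJ)/def2-SVP in the gas phase, in electronic energy, between the separate, relaxed molecules of the two sides. The geometry method gives a -68.1 kcal/mol reaction energy at B3LYP-D3(BJ)/def2-SVP in the gas phase, in electronic energy, between the minima at the two ends of the path.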